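For the step `C1OC[CH:9]1[OH:7]>>[H][H].C1OC[C:9]1=[O:7]`, what barrier does the calculation give at two levels of theory, where does the step stand in its class, and what allowance belongs to a next step of the class? What changes in this step is this: a hydrogen-hydrogen bond forms, a carbon-hydrogen bond breaks, a hydrogen-oxygen bond breaks and a carbon-oxygen single bond becomes a double bond; the class of this step holds steps that start from one molecule, taken from two public data sets and computed anew, that share one pattern of such changes with it. In the steps of one class the same bonds change and the same ones share an atom; the members have at most 9 non-hydrogen atoms. The bond to be made is H7-H9; the bonds to be broken are C9-H9 and O7-H7, and O7-C9 rises to a double bond. The reactant `[OH:7][CH:9]1COC1` is an oxetane, a saturated ring of four atoms made up of one oxygen and three carbons. C9 is the ring carbon that is not bonded to the ring oxygen, and a methylene group stands on either side of it. Outside the ring, C9 bears two atoms, H9 and O7. O7 belongs to a hydroxyl group and carries H7. The two hydrogens that leave sit on neighbouring atoms, H9 on carbon and H7 on oxygen. At the saddle point, H7, H9, O7 and C9 form a ring of four atoms. The products are molecular hydrogen, `[H][H]`, and the ketone `[O:7]=[C:9]1COC1`, in which C9 and O7 form a new carbonyl group and neither atom bears hydrogen. No atom carries a formal charge on either side. Counted from the minimum at the reactant end of the path: electronic energies, gas phase, geometries from B3LYP-D3(BJ)/def2-SVP throughout. 87.0 kcal/mol at B3LYP-D3(BJ)/def2-SVP, 89.5 kcal/mol at ωB97M-V/def2-TZVP: this step's barrier moves by +2.5 kcal/mol between the two. The class's own record, 106 steps computed alike: a median move of +2.6 kcal/mol, eight of ten from +1.9 kcal/mol to +5.4 kcal/mol: this step lies inside that span. The class's median move, +2.6 kcal/mol, is smaller than the allowance, so it is the allowance that counts; the barrier at ωB97M-V/def2-TZVP of a next step computed alike is estimated by its barrier at B3LYP-D3(BJ)/def2-SVP with the class's median added, give or take 2.8 kcal/mol: eight of ten or more of the counted steps lay inside. If nothing is added, this step's barrier at B3LYP-D3(BJ)/def2-SVP is 2.5 kcal/mol off the one at ωB97M-V/def2-TZVP; adding the median gives 89.6 kcal/mol and leaves 0.1 kcal/mol: within the allowance. This step is itself among the 106 steps counted.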